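Notes to self on the carbon shift in `[H]/N=[C:2](C)\[C:9](=N\[H])[C:3](O)=[CH2:7]>>[H]/N=[C:2](/C)[CH2:7][C:3](O)=[C:9]=N`.

The forecaster thought first of a shift of a carbon group across a three-atom chain. The drawn structures say this much. C2 bears a methyl group and an imine nitrogen. In the reactant `[H]/N=[C:2](C)\[C:9](=N\[H])[C:3](=[CH2:7])O` it is bonded to C9, and in the product `[H]/N=[C:2](/C)[CH2:7][C:3](O)=[C:9]=N` it is bonded to C7, the former methylene end. C9-C2 breaks and C2-C7 forms. C3 bears the hydroxyl group and sits between C9 and C7. As drawn, C3-C7 drops to a single bond and C9-C3 rises to a double bond. C9 ends up doubly bonded to both C3 and its nitrogen.

Now the reasoning toward the guesses. The forecaster pictured C2 bridging C9 and C7 across C3, and it thought that both partial bonds would be long while C2 is in transit. The forecaster reasoned that such a shift should be costly because the migrating carbon would have no vacant orbital to use, and it expected poor overlap in the bridged arrangement. Two things were expected to ease the cost. The forecaster argued that the imine pi system on C2 could stabilise the bridging arrangement. It also reasoned that the oxygen on C3 would push electron density into the chain. These points went into what the forecaster guessed for the barrier.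

On the position of the transition state, the forecaster thought the product should lie above the reactant, which would pull the saddle point toward the product side. Against that, the forecaster argued that a bridged four-centre geometry would be forced close to symmetric, so it guessed a central transition state. For the lengths, the forecaster expected the breaking bond to be the longer of the two.

Now the calculation, geometry to start with. The reacting atoms C2, C9, C3 and C7 form a ring of four atoms at the saddle point. C9-C2 starts from a C9-C2 distance of 1.51 Å at the reactant end of the path. The optimised saddle point has a C9-C2 distance of 2.13 Å at the transition state. On this breaking bond: the forecast of 2.15 Å for C9-C2 came out 0.02 Å too long, which counts as a hit. The new bond comes next, and here the structure shows a C2-C7 distance of 2.08 Å, on its way to a C2-C7 distance of 1.53 Å at the product end of the path. The blind forecast of 2.05 Å for C2-C7 at the transition state came out 0.03 Å too short, which counts as a hit.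

How far have the bonds come electronically? A convention for what follows: charges are IAO charges and bond orders are Wiberg bond orders in the IAO basis, at B3LYP-D3(BJ)/def2-SVP. The two bonds to the migrating carbon carry a bond order of 0.37 for C2-C7 at the transition state and a bond order of 0.29 for C9-C2. Along the chain I find a bond order of 1.22 for C9-C3 and a bond order of 1.20 for C3-C7. In terms of progress, C2-C7 has covered 38% of the way to its product bond order, and C9-C2 has covered 72% of the way to its product bond order. On average the two forming and breaking bonds stand at 55% of their change in bond order. As to where the saddle point lies, the blind forecast that the transition state would be central holds: the transition state is central.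

A look at the charges, each beside its starting value. The migrating carbon goes from 0.17 e on C2 at the reactant end of the path to 0.25 e on C2 at the transition state. The methylene end has -0.38 e on C7 at the reactant end of the path and -0.45 e on C7 at the transition state.

Energies last. Convention, said once: unless something else is named, an energy here is an electronic energy at ωB97M-V/def2-TZVP on geometries from B3LYP-D3(BJ)/def2-SVP in the gas phase, and a barrier is counted from the minimum at the reactant end of the path. Between the two minima the computed path has a reaction energy of 15.1 kcal/mol in electronic energy between the minima at the two ends of the path at ωB97M-V/def2-TZVP//B3LYP-D3(BJ)/def2-SVP in the gas phase. The path has a single stage. The climb to the four-membered saddle point comes out as a 94.3 kcal/mol barrier in electronic energy above the minimum at the reactant end of the path at ωB97M-V/def2-TZVP//B3LYP-D3(BJ)/def2-SVP in the gas phase. For my calibration file: the blind forecast of 45.0 kcal/mol for the barrier in electronic energy above the minimum at the reactant end of the path at ωB97M-V/def2-TZVP//B3LYP-D3(BJ)/def2-SVP in the gas phase came out 49.3 kcal/mol too low.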